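Two bonds concern me in `[c:4]1(cn(nc1)Cc1ccc(CN)cc1)[Cl:6].c1cc[c:7](cc1)[O-:3]>>n1(Cc2ccc(CN)cc2)c[c:4](cn1)[O:3][c:7]1ccccc1.[Cl-:6]`: C4-O3 forms and C4-Cl6 breaks. As drawn, the step is an attack of an anionic nucleophile at a halogen-bearing aromatic carbon. The substrate carries a five-membered ring with two nitrogens, joined through a methylene to a benzene ring, and that benzene ring bears an aminomethyl group. On the nitrogen-bearing ring, C4 bears Cl6. In the phenoxide, O3 is bonded to C7 and carries the negative charge. In the products, C4 bears O3, and Cl6 stands alone as the chloride anion. So one negative charge sits on each side of the arrow.

Now I set down what is open. How high is the saddle point? How many numbers can answer that? What happens to the number when the kind of energy changes? What happens when the zero changes?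

I fix my terms now: counting starts at the separate molecules, in gas-phase electronic energy, save where noted. Both geometries and energies stem from the neural network potential OrbMol v2. For this saddle point the calculation gives a 21.0 kcal/mol barrier above the separate molecules, in electronic energy. That number is my base. I commit to it and turn to the kind of energy. One starting conformer lies behind the barrier.

Free energy is the next kind I can place. The treatment of low modes after Grimme puts each vibration's entropy between that of a harmonic oscillator and that of a free rotor, the softer the vibration, the closer to the rotor, while zero-point energy and enthalpy stay harmonic. In free energy, the same saddle point comes out with a 35.2 kcal/mol barrier above the isolated molecules, in free energy (low modes after Grimme, 1 atm and 298 K). Free energy instead of electronic energy raises the barrier measured from the separated molecules by 14.2 kcal/mol.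

Now the zero. From where do I count? Two partners offer two zeros. One is the isolated molecules, the zero I have used so far. The other is the minimum that the two partners form. With that second zero I get a 47.2 kcal/mol barrier above the complex of both partners, in electronic energy. The electronic barrier is 26.2 kcal/mol higher from the partners' complex than from the separated molecules. Its free-energy counterpart is a 46.9 kcal/mol barrier above the partners' complex, in free energy.

Where does the step lead? This step has a reaction energy of -15.5 kcal/mol between the two end minima, the products lying together as one complex (a count from the complex of the reactants, not from the separated molecules), in electronic energy. The potential aims to copy ωB97M-V with def2-TZVPD. To agree with DFT on similar steps, the energy of the saddle point was lowered by three tenths of a kcal/mol.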